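The bonds to be made and broken in `CO/[CH:7]=[CH:9]\C.FC(F)(F)[C:3](=[O:5])[O:10][OH:8]>>CO[C@@H:7]1[C@H:9](C)[O:8]1.FC(F)(F)[C:3]([OH:5])=[O:10]` are five: C9-O8 forms, C7-O8 forms, H8-O5 forms, O8-H8 breaks and O8-O10 breaks.

Which atoms receive the oxygen? In `C/[CH:9]=[CH:7]\OC`, C7 and C9 share a double bond; C7 carries the methoxy group and C9 carries the methyl group. O8 comes from the peroxy end of `[O:5]=[C:3]([O:10][OH:8])C(F)(F)F`, where it is bonded to H8 and O10. In `CO[C@H:7]1[O:8][C@H:9]1C`, O8 is bonded to C7 and C9, and these three atoms make up a three-membered ring. C9-C7 drops to a single bond. The methoxy group stays on C7 and the methyl group stays on C9.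

Where does the hydrogen go? H8 starts on O8, and O5 is the carbonyl oxygen of the same molecule. Along the bonds as drawn, the way from O8 to O5 runs through O10 and C3. In `[O:10]=[C:3]([OH:5])C(F)(F)F`, the former H8 is bonded to O5, and O5 is the oxygen of a hydroxyl group.

What becomes of the carbon that bears the trifluoromethyl group? In `[O:5]=[C:3]([O:10][OH:8])C(F)(F)F`, C3 has a double bond to O5 and a single bond to O10. In `[O:10]=[C:3]([OH:5])C(F)(F)F` these two are exchanged: C3-O5 drops to a single bond and O10-C3 rises to a double bond. O10 stays on C3 and gives up its link to O8. The peroxy molecule thus hands O8 to the carbons C7 and C9 and keeps H8 on another oxygen.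

How high is the barrier of this step?

Energies are electronic, at B3LYP-D3(BJ)/def2-SVP; the barrier is counted from the complex of the two partners; each number in a solvent rests on single points at the gas-phase geometries and is set against the gas phase; 0.5 kcal/mol or less counts as about the same.

In the calculation the step has a barrier of 10.6 kcal/mol in the gas phase.

The conductor-like model lowers the barrier by 3.0 kcal/mol in acetonitrile and lowers it by 1.6 kcal/mol in toluene.

SMD lowers the barrier by 2.6 kcal/mol in acetonitrile and lowers it by 1.4 kcal/mol in toluene.

The conductor-like model and SMD lie within 0.5 kcal/mol of each other in the barrier, for each solvent.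

Charges are IAO charges.

The named atoms are C7 and C9 of the double bond, together with O8, O10, C3, O5 and H8 of the peroxy molecule, and the bonds that change at them are C9-O8, C7-O8, H8-O5, O8-H8, O8-O10, O10-C3, C9-C7 and C3-O5.

The named atoms bear 0.19 e more charge, whatever its sign, at the transition state than at the reactant end of the path.

Take 100 steps computed alike whose named atoms bear over 0.10 e more charge, signs aside, at the transition state: acetonitrile in the conductor-like model lowers the barrier in 62 of them, leaves it about the same in 21 and raises it in 17; this step is among the 62 with the lower barrier; in SMD acetonitrile lowers this step's barrier.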